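A forecaster working from the structures alone could see the atoms, the bonds that change, the level of theory and the medium; it could see no number of the calculation, neither an energy nor a distance. The reaction as drawn is `CC(=O)[C:2](CCC/[CH:1]=[CH:3]/[CH:9]=[CH2:5])=[CH2:6]>>CC(=O)[C@@:2]12CCC[C@@H:1]1[CH:3]=[CH:9][CH2:5][CH2:6]2`. As drawn, from left to right, this step is an intramolecular Diels-Alder reaction. The reactant carries double bonds at C3-C1 and C5-C9, joined through the single bond C9-C3, and a third double bond at C6-C2. An acetyl group stands on C2, and three methylene groups link C2 to C1. Two bonds form, C5-C6 and C1-C2. C3-C1, C5-C9 and C6-C2 drop to single bonds, and C9-C3 rises to a double bond. In the drawn product a five-membered ring is fused to a six-membered ring.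

The forecaster reasoned that the acetyl group would make C6 the electron-poor end of its double bond. It reasoned that the tether would remove much of the entropy cost of bringing the two reacting units together. It also expected a cost from the closing tether and from the quaternary centre forming at C2. The forecaster reasoned that a smaller entropy penalty would balance a raised electronic cost, and it settled on one definite free-energy barrier. The forecaster expected the two new bonds to form in one concerted but asynchronous event. It reasoned that C5-C6 would be the shorter bond, with C6 as the polarised end of the enone and C5 as an open diene end. It expected C1-C2 to be the longer bond, held back by the tether and by the substitution on both its carbons. Neither new bond was thought to stand close to either end of its change, so the forecaster concluded that the transition state would be central.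

The calculation locates a saddle point with a single imaginary frequency of 427i cm-1, and the path runs in one stage. At this saddle point the ring fusion is cis, and the non-reacting carbonyl group on C2 is s-trans, its oxygen on the side of its bond to C2 away from the double bond C6-C2. The optimised structure has C5-C6 measuring 2.17 Å at the transition state. The forecast of 2.15 Å for C5-C6 turned out 0.02 Å too short, which counts as a hit. The second new bond appears as C1-C2 measuring 2.41 Å, and the forecast of 2.40 Å for C1-C2 turned out 0.01 Å too short, which counts as a hit. The product, for its part, has C5-C6 measuring 1.54 Å at the product end of the path and C1-C2 measuring 1.58 Å.

How far the electrons have moved is the next question. Bond orders are Wiberg bond orders in the IAO basis and charges are IAO charges, at B3LYP-D3(BJ)/def2-SVP. The saddle point has C5-C6 with a bond order of 0.40 at the transition state and C1-C2 with a bond order of 0.23. Along the chain from C1 to C5 it shows C3-C1 with a bond order of 1.54, C9-C3 with a bond order of 1.36 and C5-C9 with a bond order of 1.49, and the last drawn double bond appears as C6-C2 with a bond order of 1.46. The motion across the saddle point involves both new bonds: of the stretching of the two forming bonds in the imaginary mode, C5-C6 makes up 72%. Set against the product, C5-C6 has covered 40% of the way to its product bond order at the transition state, and C1-C2 has covered 25% of the way to its product bond order. On average the two forming bonds stand at 33% of their change in bond order. The blind forecast that the transition state would be central does not hold: the transition state is early.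

The energies of the step come next. The level is ωB97M-V/def2-TZVP//B3LYP-D3(BJ)/def2-SVP in the gas phase, the energies are given in free energy (harmonic, 1 atm) and a barrier is counted from the reactant at its lowest located minimum, unless something else is named. The calculation assigns the step a reaction energy of -28.1 kcal/mol in free energy (harmonic, 1 atm) between the reactant and the product, each at its lowest located minimum at ωB97M-V/def2-TZVP//B3LYP-D3(BJ)/def2-SVP in the gas phase. The surrounding medium is one question about the climb. For the first of two media, the barrier, counted from the reactant at its lowest located minimum, moves by 0.3 kcal/mol on the way from the gas phase into the SMD (solvation model based on density) continuum model of toluene, at B3LYP-D3(BJ)/def2-SVP, in electronic energy: the two values count as about the same. For the second, the barrier, counted from the reactant at its lowest located minimum, moves by 0.2 kcal/mol on the way from the gas phase into the SMD (solvation model based on density) continuum model of acetonitrile, at B3LYP-D3(BJ)/def2-SVP, in electronic energy: the two values count as about the same. The height of the climb itself remains. In the calculation, on the geometries optimised at B3LYP-D3(BJ)/def2-SVP, the saddle point's and those of the minima on both sides, the barrier in free energy (harmonic, 1 atm) above the reactant at its lowest located minimum in the gas phase comes to 25.5 kcal/mol at B3LYP-D3(BJ)/def2-SVP, 34.2 kcal/mol at B3LYP/6-31G(d), 30.3 kcal/mol at M06-2X/def2-TZVP, 32.2 kcal/mol at ωB97X-D/def2-TZVP and 30.9 kcal/mol at ωB97M-V/def2-TZVP. The blind forecast of 26.0 kcal/mol for the barrier in free energy (harmonic, 1 atm) above the reactant at its lowest located minimum at ωB97M-V/def2-TZVP//B3LYP-D3(BJ)/def2-SVP in the gas phase turned out 4.9 kcal/mol too low.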